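Take the structures as drawn: `C1N(C)C/C(C(=O)/C1=C/c1ccc(F)cc1Br)=C\c1ccc[n:7]c1.C[CH2:3][Br:9]>>O=C1/C(=C/c2c[n+:7]([CH2:3]C)ccc2)CN(C)C/C1=C\c1c(Br)cc(cc1)F.[Br-:9]`. N7 is a ring nitrogen, and both of its ring neighbours carry hydrogen; the substituent, a carbon-carbon double bond to the ring with the ketone, stands on the next ring carbon beyond one of them. C3 carries a methyl group, two hydrogens and Br9. The drawing shows an SN2 attack on an alkyl halide by the ring nitrogen of a pyridine-type ring. The drawing shows what changes: N7-C3 forms and C3-Br9 breaks. In the product N7 bears a positive formal charge and Br9 stands alone as bromide.

A sceptic asks what is still missing. How high is the saddle point between these two sides? High above what, and in which kind of energy? The terms have to be fixed ahead of any number: the zero is the isolated molecules, in gas-phase electronic energy, where nothing else is named. The origin of the structures and energies is OrbMol v2, a neural network potential. The calculation assigns the step a barrier that comes to 29.3 kcal/mol above the separated molecules, in electronic energy. The path started from one starting conformer.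

Is a bare electronic energy the number to quote? The next thing to know is what free energy makes of it. Treating low modes after Grimme means giving each vibration an entropy between that of a harmonic oscillator and that of a free rotor, the softer the vibration the closer to the rotor, while zero-point energy and enthalpy stay harmonic. Free energy (low modes after Grimme, 298 K, 1 atm) instead of electronic energy raises the barrier counted from the separated molecules by 13.0 kcal/mol. The step then carries a barrier that comes to 42.3 kcal/mol above the isolated molecules, in free energy.

One question remains open: counted from where? Two partners offer two zeros. The electronic barrier is 4.8 kcal/mol higher from the partners' complex than from the separate molecules. The same saddle point carries a barrier that comes to 34.1 kcal/mol above the complex of both partners, in electronic energy. Beside it stands a barrier that comes to 34.7 kcal/mol above the two partners' complex, in free energy. The potential approximates ωB97M-V with def2-TZVPD.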